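Picture what the forecaster had on the desk: the two drawn molecules, the product, the bonds that change, and what was being asked. What was missing? Every calculated number. Start where it started, with the structures. Partner A is `C=CC[N+:1](=[CH2:8])[O-:3]`, which bears N1, O3 and C8, and partner B is `[CH2:7]=[CH:9]C(N)=O`, which bears C7 and C9. In the drawn reaction C8-C9 forms and O3-C7 forms, and the product `C=CC[N:1]1[CH2:8][C@H:9](C(N)=O)[CH2:7][O:3]1` carries a ring of five atoms with the amide group on C9.

How did the reasoning go from there? The forecaster reasoned that the amide group draws electron density from the alkene, and it reasoned that this should ease the addition compared with a plain alkene. It thought that a free energy counted from the complex of two molecules would still carry an entropic cost for the ordered arrangement, and the guessed barrier should reflect both points. On the geometry, the forecaster argued that the amide group would make the two new bonds uneven. The carbon-carbon bond was expected to be the shorter one at the saddle point, while the carbon-oxygen bond should trail at a greater distance. The forecaster judged that additions of this kind would have both new bonds still long at the top, and it concluded that the transition state would be early.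

Now you can turn to the calculation, beginning with geometry. At the saddle point the reacting atoms form a ring of five atoms, in the exo shape, with the amide carbonyl group s-trans to the reacting double bond beside it. What separates the two carbon atoms there? The optimised structure has a C8-C9 distance of 2.22 Å at the transition state. On that length, the forecast of 2.20 Å for C8-C9 came out 0.02 Å too short, which counts as a hit. And the oxygen end? There you find an O3-C7 distance of 2.03 Å. The forecast of 2.40 Å for O3-C7 came out 0.37 Å too long. The guess that the carbon-carbon bond would be the shorter one did not hold.

How far have the bonds come? One convention is needed here: by bond order is meant the Wiberg bond order in the IAO basis, by charge the IAO charge, at B3LYP-D3(BJ)/def2-SVP. With that settled, C8-C9 stands at 38% of its change in bond order at the transition state, and O3-C7 stands at 41% of its change in bond order. As to where the saddle point lies on the path, the blind forecast that the transition state would be early holds: the transition state is early.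

What does the climb cost? Before any energy, note that energies are given in free energy (harmonic, 1 atm) at ωB97M-V/def2-TZVP//B3LYP-D3(BJ)/def2-SVP in the gas phase, unless something else is named, and a barrier is counted from the complex of the two partners. The end of the path comes with a reaction energy of -21.8 kcal/mol in free energy (harmonic, 1 atm) between the minima at the two ends of the path at ωB97M-V/def2-TZVP//B3LYP-D3(BJ)/def2-SVP in the gas phase. For the climb itself the calculation finds a barrier of 18.7 kcal/mol in free energy (harmonic, 1 atm) above the complex of the two partners at ωB97M-V/def2-TZVP//B3LYP-D3(BJ)/def2-SVP in the gas phase. For this height, the blind forecast of 19.0 kcal/mol for the barrier in free energy (harmonic, 1 atm) above the complex of the two partners at ωB97M-V/def2-TZVP//B3LYP-D3(BJ)/def2-SVP in the gas phase came out 0.3 kcal/mol too high, which counts as a hit.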